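Groups at the reacting atoms, read off `N/[C:6](=[N:4]/O)[C:5](=[O:7])[NH:2]O>>N[C:6]([N:4](O)[NH:2]O)=[C:5]=[O:7]`: C6 carries an amino group, N4 a hydroxy group, N2 a hydrogen and a hydroxy group, and C5 the carbonyl oxygen O7. Sorted by what happens to the bonds, this step stands with steps that start from one molecule, from a public data set, recomputed at one level, in which likewise a nitrogen-nitrogen bond forms, a carbon-nitrogen bond breaks, a carbon-carbon single bond becomes a double bond and a carbon-nitrogen double bond becomes a single bond. In the steps of one class the same bonds change and the same ones share an atom; the members have at most 9 non-hydrogen atoms.

Note to self on the reactant: one open-chain molecule, with C5 and C6 as its two-carbon backbone. The C5 end is a hydroxamic acid: C5 is double-bonded to O7 and single-bonded to N2. The C6 end is an amidoxime: C6 is double-bonded to N4 and also carries the amino group. N2 and N4 stand on neighbouring carbons and share no bond in the reactant. In this one step N2-C5 breaks and N2-N4 forms, which gives N2 a new partner. C6-N4 drops to a single bond, and C5-C6 rises to a double bond. At the saddle point N2, C5, C6 and N4 form a four-membered ring, with O7 outside it. The product is a ketene: C5 now bears only C6 and O7, C6 bears the amino group and N4, and N4 bears its hydroxy group and N2, in a new hydrazine unit.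

B3LYP-D3(BJ)/def2-SVP, gas phase, for energies, geometries and harmonic frequencies alike; in this class one molecule passes through the saddle point, and both barriers count from the minimum at the reactant end of the path. The zero-point energy is the vibrational energy left at absolute zero; the saddle point's share less the starting point's is added to the electronic barrier. For this step the calculation gives 83.0 kcal/mol in electronic energy and 81.1 kcal/mol with zero-point energy: its correction is -1.9 kcal/mol. 56 steps counted for the class: a median correction of -2.1 kcal/mol, four in five between -2.8 kcal/mol and -1.5 kcal/mol; this step's correction lies inside that range. A margin of 0.7 kcal/mol around the electronic barrier less 2.1 kcal/mol took in at least four in five of these steps: keep it for a further step. Applied here the rule yields 80.9 kcal/mol, the calculation 81.1 kcal/mol; that leaves 0.2 kcal/mol, which is inside the margin.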